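`O=[C:6]([N:9]=[N+:4]=[N-:2])[c:5]1cccc(F)c1>>[N:2]#[N:4].O=[C:6]=[N:9][c:5]1cccc(F)c1`

`COc1cccc[c:5]1[C:6](=O)[N:9]=[N+:4]=[N-:2]>>COc1cccc[c:5]1[N:9]=[C:6]=O.[N:4]#[N:2]`

One class holds both reactions shown: taken from left to right as drawn, either one is a Curtius rearrangement.

The 3-fluorophenyl member and the 2-methoxyphenyl member differ in one group, the substituted phenyl ring: it carries a fluorine in the 3-fluorophenyl member and a methoxy group in the 2-methoxyphenyl member. On the left-hand side of each reaction stands one molecule, an acyl azide: ring carbon C5 is bonded to the carbonyl carbon C6, and C6 bears the chain of nitrogens N9, N4 and N2. On the right-hand side stand two molecules, an aryl isocyanate and dinitrogen. The bond changes are the same in both reactions. The right-hand side has a new bond, C5-N9. The bonds C5-C6 and N9-N4 are gone. C6-N9 rises to a double bond, and N4-N2 rises to the triple bond of dinitrogen. The changed group contains C5, an atom whose bonds change: it stands on C6 on the left-hand side and on N9 on the right-hand side. On each side of the 3-fluorophenyl member, the fluorine stands on a ring carbon separated from C5 by one ring carbon. On each side of the 2-methoxyphenyl member, the methoxy group stands on the ring carbon next to C5.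

Right-hand side less left-hand side, taken between the separate, relaxed molecules of the two sides: that is either member's reaction energy; gas phase and electronic energy are common to the four reaction energies; two reaction energies within 1.0 kcal/mol of each other are too close to call; otherwise the more negative one is named as the lower; the four numbers rest on the structures optimised at B3LYP-D3(BJ)/def2-SVP.

The 3-fluorophenyl member's reaction energy at B3LYP/def2-SVP amounts to -47.3 kcal/mol, the 2-methoxyphenyl member's to -52.3 kcal/mol; the 2-methoxyphenyl member's reaction energy is the lower of the two, by 5.0 kcal/mol.

At B3LYP-D3(BJ)/def2-SVP, -44.2 kcal/mol is computed as the reaction energy of the 3-fluorophenyl member, -49.5 kcal/mol as that of the 2-methoxyphenyl member: the 2-methoxyphenyl member is lower in reaction energy by 5.3 kcal/mol.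

Run the 2-methoxyphenyl member's reaction forwards and the 3-fluorophenyl member's backwards, on paper: the energy of that exchange is the 2-methoxyphenyl member's reaction energy less the 3-fluorophenyl member's.

Between B3LYP/def2-SVP and B3LYP-D3(BJ)/def2-SVP the shifts in reaction energy are +3.1 kcal/mol for the 3-fluorophenyl member, +2.8 kcal/mol for the 2-methoxyphenyl member; the difference reads -5.0 kcal/mol at B3LYP/def2-SVP and -5.3 kcal/mol at B3LYP-D3(BJ)/def2-SVP and so changes by 0.3 kcal/mol.

The count for this class covers 297 pairs built from 203 reactions: signs aside, the median is 3.1 kcal/mol for a reaction energy's shift and 0.3 kcal/mol for a difference's change, and 1.0 kcal/mol bounds the change in eight pairs out of ten; a lower member can be named at B3LYP/def2-SVP in 145 pairs: at B3LYP-D3(BJ)/def2-SVP the same member is lower in 126, the other in none, and the call is too close in 19; this pair is part of that count.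

On a further pair from this class, take the difference at B3LYP-D3(BJ)/def2-SVP to be its value at B3LYP/def2-SVP: within 1.0 kcal/mol of that value eight times out of ten; the ranking is kept in 126 of 145 ranked pairs; single reaction energies are shifted at least twice as much, 3.1 kcal/mol against 0.3 kcal/mol in the median; what is measured is the change of level, not the error of either level.

Held against that rule, this pair's difference changes by 0.3 kcal/mol, within the rule's 1.0 kcal/mol; and the 2-methoxyphenyl member keeps the lower reaction energy from B3LYP/def2-SVP to B3LYP-D3(BJ)/def2-SVP.

How often such an estimate holds was counted on some computed cases of the class; for further cases it may hold less often.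

B3LYP-D3(BJ)/def2-SVP puts the reaction energies too high: on the same geometries ωB97M-V/def2-TZVP gives -53.3 kcal/mol for the 3-fluorophenyl member and -59.0 kcal/mol for the 2-methoxyphenyl member.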